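`C=[C:9]1[O:8][C:2](=O)[C@:1]1(C)c1ccco1`

A methyl group and a furan ring sit on C1, a methylene group outside the ring on C9 and a carbonyl oxygen on C2, in the reaction as drawn: `C=[C:9]1[O:8][C:2](=O)[C@:1]1(C)c1ccco1>>C=[C:9]=[O:8].C[C:1](c1ccco1)=[C:2]=O`. As drawn, from left to right, this step is a [2+2] cycloreversion of a 4-alkylidene beta-lactone to two ketenes.

What is the molecule on the left? The reactant `C=[C:9]1[O:8][C:2](=O)[C@:1]1(C)c1ccco1` holds a four-membered ring of three carbons and one oxygen. Its atoms run C1, C2, O8, C9, and C9 closes back onto C1. The furan ring is joined to C1 through the carbon next to its own oxygen, and C1 is the one stereocentre of the molecule.

What stands on the right? Two separate molecules, each of which takes two neighbouring atoms of the ring. `C=[C:9]=[O:8]` is the parent ketene, and it holds C9 and O8. `C[C:1](=[C:2]=O)c1ccco1` is the substituted ketene, and it holds C1 and C2. With its double bond, C1 is a stereocentre here no longer.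

Which bonds are gone, and what is new? Two bonds break, C1-C9 and C2-O8, and they stand opposite each other in the ring, with no atom in common. Neither product has a bond between atoms that were unbonded in the reactant. C1-C2 rises to a double bond, and O8-C9 rises to a double bond.

The class is one in which one molecule becomes two; a reaction energy here is the product side's energy less the reactant side's, taken between the separate, relaxed molecules of the two sides; the geometries, the harmonic frequencies and the energies all come from one level, B3LYP-D3(BJ)/def2-SVP in the gas phase; each species counts as an ideal gas at 1 atm, 298.15 K. For this step the calculation gives a reaction energy of 25.6 kcal/mol in electronic energy and of 8.4 kcal/mol in free energy: its correction is -17.2 kcal/mol. By itself the entropy term is -13.9 kcal/mol: each of the two products has translation and rotation of its own, where the one reactant had a single share; the rest of the correction, -3.3 kcal/mol, is zero-point energy and thermal enthalpy. Whatever the class, over 8,144 computed steps in which one molecule becomes two, the largest with 24 non-hydrogen atoms, the median of the corrections is -15.1 kcal/mol and four in five fall between -17.1 kcal/mol and -13.3 kcal/mol; without a class to go by, the estimate is the electronic reaction energy less 15.1 kcal/mol, give or take 2.0 kcal/mol. That margin comes from the steps counted, most of which lose a small molecule, and does not hold for every class: many steps that split a molecule take off about 18 kcal/mol. Among 54 counted steps of this class the median correction is -17.2 kcal/mol; -17.7 kcal/mol to -16.9 kcal/mol holds four in five; the step told here stands inside that range. Knowing the class sharpens the estimate: take 17.2 kcal/mol off the electronic reaction energy of a further step to reach the one in free energy, margin 0.5 kcal/mol, as far as that range reaches from the median; both margins are on the correction between the two kinds of energy, neither on the level's own error. On this step, by the count of molecules alone, 25.6 kcal/mol less 15.1 kcal/mol gives 10.5 kcal/mol, 2.1 kcal/mol from the computed 8.4 kcal/mol: outside the count's margin of 2.0 kcal/mol. With the class's median, 25.6 kcal/mol less 17.2 kcal/mol, the estimate for this step, 8.4 kcal/mol, meets the computed value to the tenth; here the class's rule comes nearer.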